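`O=C(C(F)(F)F)[C@@H:10]1[CH2:8][C@@H:5]2[CH:1]=[CH:4][C@H:11]1[CH:2]=[CH:6]2>>O=C(C(F)(F)F)[CH:10]=[CH2:8].[cH:5]1[cH:1][cH:4][cH:11][cH:2][cH:6]1`

`CCC[C@H:10]1[CH2:8][C@H:5]2[CH:1]=[CH:4][C@@H:11]1[CH:2]=[CH:6]2>>CCC[CH:10]=[CH2:8].[cH:5]1[cH:1][cH:4][cH:11][cH:2][cH:6]1`

One class holds both reactions shown: taken from left to right as drawn, either one is a retro-Diels-Alder loss of an alkene from a bicyclooctadiene to an arene.

The one change between the two reactions is the group on C10: the trifluoroacetyl member has a trifluoroacetyl group there, and the propyl member has a propyl group. In the trifluoroacetyl member, the atom bonded to C10 is the carbonyl carbon of the group; in the propyl member, it is the end carbon of a three-carbon chain. The left-hand side of each reaction is a single bicyclic molecule with eight ring carbons. Its bridgehead atoms C5 and C11 are linked by three bridges: C1-C4 and C2-C6, each a double bond, and the saturated bridge C10-C8. The right-hand side is two separate molecules: benzene, made up of C5, C1, C4, C11, C2 and C6, and an alkene, made up of C10 and C8. In both reactions, C5-C8 and C11-C10 break. C10-C8 rises to a double bond. C5-C1, C5-C6, C4-C11 and C11-C2 gain double-bond character, and C1-C4 and C2-C6 become ring bonds of benzene. The changed group therefore sits on an atom whose bonds change. On the left-hand side, C10 is a ring carbon bonded to C11 and C8; on the right-hand side, it is an alkene carbon bonded to the methylene end C8.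

The reaction energies compared come from the single level B3LYP-D3(BJ)/def2-SVP, for the gas phase; neither kind of energy has structures of its own: structures and harmonic frequencies are those of B3LYP-D3(BJ)/def2-SVP; lower means more negative or less positive, and a lower member is named only where the two differ by more than 1.0 kcal/mol; either member's reaction energy is a difference between the separate, relaxed molecules of the two sides: right-hand side less left-hand side; in the free energies the temperature is 298.15 K and each molecule is an ideal gas at 1 atm; both reactions split one molecule into two; the entropy gained with the new free motion enters only the free energy, with a minus sign.

In electronic energy the reaction energy of the trifluoroacetyl member is -5.1 kcal/mol and that of the propyl member -6.3 kcal/mol: a difference of 1.2 kcal/mol, and the propyl member lies lower.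

In free energy, -21.3 kcal/mol is computed as the reaction energy of the trifluoroacetyl member, -22.4 kcal/mol as that of the propyl member: a difference of 1.1 kcal/mol, and the propyl member lies lower.

Run the propyl member's reaction forwards and the trifluoroacetyl member's backwards, on paper: the energy of that exchange is the propyl member's reaction energy less the trifluoroacetyl member's.

The step from electronic energy to free energy changes the reaction energy of the trifluoroacetyl member by -16.2 kcal/mol and that of the propyl member by -16.1 kcal/mol; the difference reads -1.2 kcal/mol in electronic energy and -1.1 kcal/mol in free energy and so changes by 0.1 kcal/mol.

The count for this class covers 74 pairs built from 79 reactions: the median shift of a reaction energy is 16.3 kcal/mol in size, the median change of a difference 0.2 kcal/mol; eight in ten differences change by 0.7 kcal/mol or less; a lower member can be named in electronic energy in 34 pairs: in free energy the same member is lower in 32, the other in none, and the call is too close in 2; this pair is one of the pairs counted for the class.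

For a pair of the class that was not counted, the difference in free energy can be put equal to the one in electronic energy, a rule that is off by 0.7 kcal/mol or less eight times out of ten; the ranking is kept in 32 of 34 ranked pairs; single reaction energies are shifted at least twice as much, 16.3 kcal/mol against 0.2 kcal/mol in the median; what is measured is the change of the kind of energy, not the error of the harmonic treatment.

This pair's own difference changes by 0.1 kcal/mol between the two settings, within the rule's 0.7 kcal/mol; the propyl member stays the lower member, in electronic energy and in free energy.

How often such an estimate holds was counted on some computed cases of the class; for further cases it may hold less often.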